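How high is the barrier of this step, and what exactly does that number count?

Start with the drawing: `Clc1ccc([N:6]=[N+:1]=[N-:3])cc1.C[C:4]#[C:7]c1cccnc1>>C[c:4]1[n:3][n:1][n:6](-c2ccc(Cl)cc2)[c:7]1-c1cccnc1`. N6 of the azide carries the chlorophenyl ring, and N3 is its terminal nitrogen. On the alkyne, C4 bears the methyl group and C7 bears the pyridyl ring. Two bonds form, N6-C7 and N3-C4. The product holds a five-membered ring of three nitrogens and two carbons.

The step drawn here, read from left to right, is a 1,3-dipolar cycloaddition of an azide to an alkyne.

The forecaster reasoned that an internal alkyne without strong activation should react slowly with an aryl azide. It expected the aryl ring on N6 and the pyridyl ring on C7 to add to the barrier as they come close. It expected the two new sigma bonds and the new aromatic ring to outweigh the cost of those adjacent rings in the product.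

A barrier has two ends, the saddle point and a starting point, and it needs a kind of energy to measure the gap. First the convention: the level is ωB97M-V/def2-TZVP//B3LYP-D3(BJ)/def2-SVP in the gas phase, the energies are given in electronic energy and a barrier is counted from the separated molecules, unless something else is named. On that footing the calculation finds a barrier of 19.5 kcal/mol at ωB97M-V/def2-TZVP//B3LYP-D3(BJ)/def2-SVP in the gas phase, in electronic energy, above the separated molecules. On the height of the saddle point, the blind forecast of 26.0 kcal/mol for the barrier in electronic energy above the separated molecules at ωB97M-V/def2-TZVP//B3LYP-D3(BJ)/def2-SVP in the gas phase was 6.5 kcal/mol too high.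

Now change the kind of energy, one term at a time. Zero-point energy is the vibrational energy that a molecule keeps even in its lowest state. With that term included, the climb comes to a barrier of 20.0 kcal/mol at ωB97M-V/def2-TZVP//B3LYP-D3(BJ)/def2-SVP in the gas phase, in electronic energy with zero-point energy, above the separated molecules. Enthalpy gives a barrier of 19.7 kcal/mol at ωB97M-V/def2-TZVP//B3LYP-D3(BJ)/def2-SVP in the gas phase, in enthalpy, above the separated molecules. Free energy brings a barrier of 33.5 kcal/mol at ωB97M-V/def2-TZVP//B3LYP-D3(BJ)/def2-SVP in the gas phase, in free energy (harmonic, 1 atm), above the separated molecules. The barrier, counted from the separated molecules, rises by 14.0 kcal/mol when free energy (harmonic, 1 atm) takes the place of electronic energy at B3LYP-D3(BJ)/def2-SVP in the gas phase. Treating the low modes after Grimme yields a barrier of 34.5 kcal/mol at ωB97M-V/def2-TZVP//B3LYP-D3(BJ)/def2-SVP in the gas phase, in free energy (low modes after Grimme, 1 atm), above the separated molecules. A change of standard state brings a barrier of 31.6 kcal/mol at ωB97M-V/def2-TZVP//B3LYP-D3(BJ)/def2-SVP in the gas phase, in free energy (harmonic, 1 M), above the separated molecules, and with the Grimme treatment it brings a barrier of 32.6 kcal/mol at ωB97M-V/def2-TZVP//B3LYP-D3(BJ)/def2-SVP in the gas phase, in free energy (low modes after Grimme, 1 M), above the separated molecules.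

Next comes the zero of the count. The other zero is the complex of the two partners. Counted from there, the saddle point stands at a barrier of 27.8 kcal/mol at ωB97M-V/def2-TZVP//B3LYP-D3(BJ)/def2-SVP in the gas phase, in electronic energy, above the complex of the two partners. The same zero in free energy yields a barrier of 28.9 kcal/mol at ωB97M-V/def2-TZVP//B3LYP-D3(BJ)/def2-SVP in the gas phase, in free energy (harmonic, 1 atm), above the complex of the two partners.

Last, where does the step lead? The path ends with a -61.2 kcal/mol reaction energy at ωB97M-V/def2-TZVP//B3LYP-D3(BJ)/def2-SVP in the gas phase, in electronic energy, between the minima at the two ends of the path. Its geometry level has a -56.3 kcal/mol reaction energy at B3LYP-D3(BJ)/def2-SVP in the gas phase, in electronic energy, between the minima at the two ends of the path. The relaxed molecules show a -69.5 kcal/mol reaction energy at ωB97M-V/def2-TZVP//B3LYP-D3(BJ)/def2-SVP in the gas phase, in electronic energy, between the separate, relaxed molecules of the two sides. The blind forecast of -56.0 kcal/mol for the reaction energy in electronic energy between the separate, relaxed molecules of the two sides at ωB97M-V/def2-TZVP//B3LYP-D3(BJ)/def2-SVP in the gas phase was 13.5 kcal/mol too high.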